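The bonds to be made and broken stand in the labels of `C[N+:4](C)([CH2:2][CH3:3])[CH-:1]C1CCC1>>[CH2:3]=[CH2:2].C[N:4](C)[CH2:1]C1CCC1`: H3-C1 forms, while H3-C3 and C2-N4 break. The step drawn here, read from left to right, is an alpha',beta elimination of a free ammonium ylide over five centres, the ylide carbon taking the beta hydrogen, giving an alkene and a tertiary amine. The left side is one neutral molecule with two formal charges: N4 is positive and C1, bonded to it, is negative. N4 carries four carbon substituents: two methyl groups, C1 and an ethyl group. That ethyl group is attached through C2, and its terminal carbon C3 bears H3 and two further hydrogens. C2 carries two hydrogens. C1 bears one hydrogen and a cyclobutyl group, attached through one ring carbon. The right side is two separate molecules, neither with a formal charge. One is ethene, built from C3 and C2, each with two hydrogens, and C3-C2 rises to a double bond. The other is the amine, in which N4 carries two methyl groups and C1. H3 passes from C3 to C1, which then carries two hydrogens beside the cyclobutyl group. C2 leaves N4 as part of the ethene. Electronic energies in the gas phase are used throughout; a reaction energy is the difference between the separate, relaxed molecules of the two sides; the geometries come from B3LYP-D3(BJ)/def2-SVP and stay the same at both levels. The reaction energy of this step is -44.5 kcal/mol at B3LYP/def2-SVP, -37.2 kcal/mol at B3LYP-D3(BJ)/def2-SVP; that is a shift of +7.3 kcal/mol. Among the 34 steps counted for this class, the same change of level shifts the reaction energy by +7.7 kcal/mol in the median, by +6.8 kcal/mol to +7.9 kcal/mol in eight of ten; this step is among those counted and lies inside that span. For a further step in this class, the class's rule gives its reaction energy at B3LYP-D3(BJ)/def2-SVP as the one at B3LYP/def2-SVP plus 7.7 kcal/mol, with a margin of 0.9 kcal/mol (how far the span above reaches from its median); such a margin covers the move from one level to the other and says nothing of the error left at the second. This step by the rule: -44.5 kcal/mol plus 7.7 kcal/mol comes to -36.8 kcal/mol; at B3LYP-D3(BJ)/def2-SVP the calculation gives -37.2 kcal/mol, 0.4 kcal/mol away, inside the margin.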